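Here is today's step; read it along with me: `Cc1cc(-c2ccc(F)cc2)c[c:5]([N:6]=[N+:7]=[N-:2])[n:9]1>>Cc1cc(-c2ccc(F)cc2)c[c:5]2[n:6][n:7][n:2][n:9]12`.

What struck the forecaster, who saw only these structures? The forecaster thought that the azide on C5 must bend out of its linear arrangement toward the ring nitrogen N9. The lone pair on N9 would meanwhile reach for the terminal azide nitrogen N2.

Now read the drawing yourself. C5 carries the chain N6, N7, N2, and N9 is its neighbour in the ring. The methyl group stands on the other carbon next to N9, and the fluorophenyl group stands across the ring from N9. N9-N2 is the new bond, and it closes a second ring. The step drawn here, read from left to right, is an azide-tetrazole ring closure.

How high should the climb be? The forecaster reasoned that no bond had to break. It argued that the azide on C5 already held the two nitrogens near each other. The barrier was expected to come mostly from the cost of bending the azide and from what the ring would give up on the way to the fused bicyclic system.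

What about the two groups? The forecaster expected the methyl group beside N9 to raise the barrier slightly. The fluorophenyl group was thought to withdraw a little electron density and make N9 a slightly poorer nucleophile. Both effects were expected to be small, and the forecaster reasoned that they would push the barrier up a little.

And the transition state? The forecaster expected the forming bond to be long there, with the azide only partly bent. It concluded that such a separation would make the transition state central.

Now you turn to the calculation. What follows is enthalpy at ωB97M-V/def2-TZVP on geometries from B3LYP-D3(BJ)/def2-SVP in the gas phase, with each barrier counted from the reactant at its lowest located minimum, wherever nothing else is named.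

How high is the climb, then? The calculation arrives at a barrier of 18.5 kcal/mol in enthalpy above the reactant at its lowest located minimum at ωB97M-V/def2-TZVP//B3LYP-D3(BJ)/def2-SVP in the gas phase. The blind forecast of 23.0 kcal/mol for the barrier in enthalpy above the reactant at its lowest located minimum at ωB97M-V/def2-TZVP//B3LYP-D3(BJ)/def2-SVP in the gas phase lies 4.5 kcal/mol over the calculated value.

Where does the new bond stand at the saddle point? The optimised structure has N9-N2 at 2.00 Å at the transition state. The forecast of 2.05 Å for N9-N2 is 0.05 Å longer than the calculated value and counts as a hit. The ring-closed structure has N9-N2 at 1.35 Å at the product end of the path. For the whole step you get a -5.1 kcal/mol reaction energy in enthalpy between the reactant and the product, each at its lowest located minimum at ωB97M-V/def2-TZVP//B3LYP-D3(BJ)/def2-SVP in the gas phase.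

Next, the bonds themselves. The bond orders are of Wiberg's kind, in the IAO basis and the charges are IAO charges, at B3LYP-D3(BJ)/def2-SVP. How does the path run? Along the path the bonds change in one stage. And how far have the bonds come at the top of the climb? The calculation places a bond order of 0.43 for N9-N2 at the transition state, next to a bond order of 1.17 for C5-N6 and a bond order of 2.10 for N7-N2. N9-N2 has made 36% of its change in bond order. The blind forecast that the transition state would be central does not hold: the transition state is early.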